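Start with what the two paths share. Both begin from the same pair of molecules, the azide `CC(C)(C)[N:5]=[N+:8]=[N-:6]` and the alkene `N#C[C:1](C#N)=[CH2:2]`. In the azide, N5 carries the tert-butyl group, N6 is the terminal nitrogen and N8 stands between them. In the alkene, C1 carries both cyano groups and C2 is the methylene end. Both paths join the three nitrogens and the two carbons into a ring of five atoms, through two new bonds between nitrogen and carbon. In both, C1-C2 drops to a single bond and N5-N8 drops to a single bond. The tert-butyl group and the two cyano groups come through unchanged on both sides.

The fork lies in which nitrogen meets which carbon. The substituted carbon at terminal nitrogen path runs like this: `CC(C)(C)[N:5]=[N+:8]=[N-:6].N#C[C:1](C#N)=[CH2:2]>>CC(C)(C)[N:5]1[N:8]=[N:6][C:1](C#N)(C#N)[CH2:2]1`. Here N5-C2 forms and N6-C1 forms, and the product is `CC(C)(C)N1CC(C#N)(C#N)N=N1`. In that ring the carbon with the two cyano groups is bonded to the terminal nitrogen of the azide. The substituted carbon at substituted nitrogen path runs like this: `CC(C)(C)[N:5]=[N+:8]=[N-:6].N#C[C:1](C#N)=[CH2:2]>>CC(C)(C)[N:5]1[N:8]=[N:6][CH2:2][C:1]1(C#N)C#N`. Here N5-C1 forms and N6-C2 forms, and the product is `CC(C)(C)N1N=NCC1(C#N)C#N`. In that ring the carbon with the two cyano groups is bonded to the nitrogen with the tert-butyl group.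

Same atoms, same ring size, two different connections. Some of what comes next is charges, and the charges are IAO charges and the bond orders are of Wiberg's kind, in the IAO basis, at B3LYP-D3(BJ)/def2-SVP. Several things are open. What does each transition state look like? Which of the two new bonds has come further in each? How high is each barrier? And on which atoms do the two transition states differ in charge?

Take the substituted carbon at terminal nitrogen path. The reacting atoms form a ring of five atoms at its saddle point, and the optimised structure has lengths of 1.91 Å for N5-C2 and 2.43 Å for N6-C1 at the transition state of the substituted carbon at terminal nitrogen path. Which of the two new bonds has come further here? At the transition state of the substituted carbon at terminal nitrogen path, N6-C1 is less advanced than N5-C2. Now the other connection. The optimised structure shows lengths of 2.28 Å for N5-C1 and 1.85 Å for N6-C2 at the transition state of the substituted carbon at substituted nitrogen path. And which new bond has come further in this one? N6-C2 is further along than N5-C1 at the transition state of the substituted carbon at substituted nitrogen path. Where along the path do the two structures stand? The transition state is early in both paths.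

Energies come next: unless something else is named, an energy here is an electronic energy at ωB97M-V/def2-TZVP on geometries from B3LYP-D3(BJ)/def2-SVP in the gas phase and a barrier is counted from the separated molecules. Do the two products differ in energy? The reaction energy in electronic energy between the separate, relaxed molecules of the two sides at ωB97M-V/def2-TZVP//B3LYP-D3(BJ)/def2-SVP in the gas phase on the substituted carbon at terminal nitrogen path, -22.0 kcal/mol, and that on the substituted carbon at substituted nitrogen path, -21.9 kcal/mol, are about the same. Now the barriers. Going from the substituted carbon at terminal nitrogen path to the substituted carbon at substituted nitrogen path raises the barrier in electronic energy above the separated molecules at ωB97M-V/def2-TZVP//B3LYP-D3(BJ)/def2-SVP in the gas phase by 3.7 kcal/mol, from 12.5 kcal/mol to 16.2 kcal/mol. Set side by side, the substituted carbon at terminal nitrogen path is favoured over the substituted carbon at substituted nitrogen path, of the paths computed. For a second look at the two transition states, the barrier in electronic energy above the separated molecules at B3LYP-D3(BJ)/def2-SVP in the gas phase on the substituted carbon at terminal nitrogen path, 8.1 kcal/mol, is lower than that on the substituted carbon at substituted nitrogen path, 9.6 kcal/mol.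

Charge is the remaining question, taken atom by atom at the two transition states. Start with the nitrogen that carries the tert-butyl group. The charge on N5 at the transition state of the substituted carbon at terminal nitrogen path, -0.16 e, and that at the transition state of the substituted carbon at substituted nitrogen path, -0.16 e, are about the same. The two carbons come next, with C2 with a charge of -0.18 e at the transition state of the substituted carbon at terminal nitrogen path and C1 with a charge of -0.14 e. Beside them stand C2 with a charge of -0.21 e at the transition state of the substituted carbon at substituted nitrogen path and C1 with a charge of -0.09 e. That leaves the terminal nitrogen, N6. The charge on N6 at the transition state of the substituted carbon at substituted nitrogen path, -0.16 e, is more negative than that at the transition state of the substituted carbon at terminal nitrogen path, -0.10 e. Does the barrier in this pair go along with the charge on N6 at the transition state?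

In this pair the lower barrier in electronic energy above the separated molecules at ωB97M-V/def2-TZVP//B3LYP-D3(BJ)/def2-SVP in the gas phase goes with the less negative charge on N6 at the transition state.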